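In `C=CC[N+:2](=[CH2:3])[O-:1]` an allyl group sits on N2, the atom between the two ends O1 and C3, and C3 is a bare methylene end. In `[CH2:8]=[CH:7]OC(C)C` an isopropoxy group sits on C7, while C8 is a bare methylene end. The whole step reads `C=CC[N+:2](=[CH2:3])[O-:1].CC(C)O[CH:7]=[CH2:8]>>C=CC[N:2]1[CH2:3][C@@H:7](OC(C)C)[CH2:8][O:1]1`. As drawn, from left to right, this step is a 1,3-dipolar cycloaddition of a nitrone to an alkene. Two bonds form, C3-C7 and O1-C8. The C3-N2 bond drops to a single bond, and the C7-C8 bond drops to a single bond. The product carries a five-membered ring of N2, C3, C7, C8 and O1.

The forecaster reasoned that the alkene's filled orbital would be largest at C8 and the nitrone's empty orbital largest at C3. It reasoned that the drawn pairing of C3 with C7 would lose this orbital match, so this channel should be slower than the opposite pairing of the ends. The forecaster expected the exchange of two pi bonds for two sigma bonds to release much energy, and it reasoned that ring closure and the weak new oxygen-carbon bond would give part of that back.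

For the energies that come now, unless the sentence names something else, read every energy as electronic energy at ωB97M-V/def2-TZVP on geometries from B3LYP-D3(BJ)/def2-SVP in the gas phase and every barrier as measured from the separated molecules. The path computed for this step runs through the exo saddle point, though the endo one is lower in energy. The calculation gives an 18.6 kcal/mol barrier at ωB97M-V/def2-TZVP//B3LYP-D3(BJ)/def2-SVP in the gas phase, in electronic energy, above the separated molecules. The blind forecast of 17.0 kcal/mol for the barrier in electronic energy above the separated molecules at ωB97M-V/def2-TZVP//B3LYP-D3(BJ)/def2-SVP in the gas phase turned out 1.6 kcal/mol too low, which counts as a hit.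

Zero-point energy comes next, with a 20.1 kcal/mol barrier at ωB97M-V/def2-TZVP//B3LYP-D3(BJ)/def2-SVP in the gas phase, in electronic energy with zero-point energy, above the separated molecules. Enthalpy brings a 19.3 kcal/mol barrier at ωB97M-V/def2-TZVP//B3LYP-D3(BJ)/def2-SVP in the gas phase, in enthalpy, above the separated molecules. Free energy brings a 33.4 kcal/mol barrier at ωB97M-V/def2-TZVP//B3LYP-D3(BJ)/def2-SVP in the gas phase, in free energy (harmonic, 1 atm), above the separated molecules. The treatment of low modes after Grimme yields a 34.0 kcal/mol barrier at ωB97M-V/def2-TZVP//B3LYP-D3(BJ)/def2-SVP in the gas phase, in free energy (low modes after Grimme, 1 atm), above the separated molecules. For dissolved species the standard state of a free energy is a reference concentration of every species, the molar scale, in place of the reference pressure of a gas. On the molar scale, the harmonic treatment yields a 31.5 kcal/mol barrier at ωB97M-V/def2-TZVP//B3LYP-D3(BJ)/def2-SVP in the gas phase, in free energy (harmonic, 1 M), above the separated molecules. The low-mode treatment on that scale comes to a 32.1 kcal/mol barrier at ωB97M-V/def2-TZVP//B3LYP-D3(BJ)/def2-SVP in the gas phase, in free energy (low modes after Grimme, 1 M), above the separated molecules.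

The count can start at either of two places: the separated molecules or the complex that the two partners form. Starting from the complex, the saddle point stands at a 23.1 kcal/mol barrier at ωB97M-V/def2-TZVP//B3LYP-D3(BJ)/def2-SVP in the gas phase, in electronic energy, above the complex of the two partners. The low-mode free energy from that complex comes to a 25.6 kcal/mol barrier at ωB97M-V/def2-TZVP//B3LYP-D3(BJ)/def2-SVP in the gas phase, in free energy (low modes after Grimme, 1 atm), above the complex of the two partners. The gap between the two zeros has a value of its own. In the calculation, counted from the complex of the two partners the barrier in electronic energy at B3LYP-D3(BJ)/def2-SVP in the gas phase is 6.7 kcal/mol higher than counted from the separated molecules. Keep basis-set superposition in mind: with a double-zeta basis, partners that sit close use each other's basis functions, so the complex and the saddle point both come out a few kcal/mol too low relative to the separated molecules.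

The last question is where the step leads. The step has a -32.0 kcal/mol reaction energy at ωB97M-V/def2-TZVP//B3LYP-D3(BJ)/def2-SVP in the gas phase, in electronic energy, between the separate, relaxed molecules of the two sides. The blind forecast of -28.0 kcal/mol for the reaction energy in electronic energy between the separate, relaxed molecules of the two sides at ωB97M-V/def2-TZVP//B3LYP-D3(BJ)/def2-SVP in the gas phase turned out 4.0 kcal/mol too high. The path has a -25.4 kcal/mol reaction energy at ωB97M-V/def2-TZVP//B3LYP-D3(BJ)/def2-SVP in the gas phase, in electronic energy, between the minima at the two ends of the path. The geometry level gives a -19.4 kcal/mol reaction energy at B3LYP-D3(BJ)/def2-SVP in the gas phase, in electronic energy, between the minima at the two ends of the path.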